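`N#C[CH2:1][C:6](=O)[CH:2]=[N+:8]=[N-:7]`

Three bonds have to be made or broken, C1-C2, C1-C6 and C2-N8, in the step `N#C[CH2:1][C:6](=O)[CH:2]=[N+:8]=[N-:7]>>N#C[CH2:1][CH:2]=[C:6]=O.[N:8]#[N:7]`. The step drawn here, read from left to right, is a Wolff rearrangement. The left side holds one molecule, a diazo ketone, and the right side holds two: a ketene and molecular nitrogen. C1 is a methylene carbon that bears a cyano group, and in the diazo ketone it is bonded to the carbonyl carbon C6. C2 bears one hydrogen and the diazo group, in which N8 carries the formal positive charge and N7 the formal negative charge. On the product side C1-C2 is the new bond, and the methylene carbon with its cyano group stands on C2. C1-C6 is lost, and C6 is the ketene carbon that bears the oxygen. C6-C2 rises to a double bond. C2-N8 breaks, N8 and N7 stand as a separate molecule with no formal charges, and N8-N7 rises to a triple bond.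

A reaction energy here is the product side's energy less the reactant side's, taken between the separate, relaxed molecules of the two sides; in this class one molecule becomes two; a single level serves throughout, B3LYP-D3(BJ)/def2-SVP in the gas phase, for geometries and harmonic frequencies too. This step has an electronic reaction energy of -20.6 kcal/mol; with zero-point energy it stands at -23.3 kcal/mol: a correction of -2.7 kcal/mol. The correction is a change in zero-point energy, the energy that every vibration keeps even at absolute zero: one molecule ends as two, so some vibrations have turned into free motion, and the product side holds less zero-point energy. Leaving the class aside and counting all 8,144 computed steps in which one molecule becomes two, none larger than 24 non-hydrogen atoms, the median correction is -3.8 kcal/mol, four in five from -5.0 kcal/mol to -2.4 kcal/mol; without a class to go by, the estimate is the electronic reaction energy less 3.8 kcal/mol, give or take 1.4 kcal/mol. Counting this class alone, 110 steps give a median correction of -2.9 kcal/mol, four in five between -3.0 kcal/mol and -2.7 kcal/mol; this step's own correction lies at the upper end of that range. Knowing the class sharpens the estimate: take 2.9 kcal/mol off the electronic reaction energy of a further step to reach the one with zero-point energy, margin 0.2 kcal/mol, as far as that range reaches from the median; a margin here is on the correction alone, not on the reaction energy's own accuracy. This step by the coarser rule: -24.4 kcal/mol, against -23.3 kcal/mol from the calculation, a gap of 1.1 kcal/mol, inside that rule's margin of 1.4 kcal/mol. The class's rule on this step: -20.6 kcal/mol less 2.9 kcal/mol gives -23.5 kcal/mol, 0.2 kcal/mol from the computed -23.3 kcal/mol, inside the class's margin of 0.2 kcal/mol; the nearer estimate is the class's. This step's electronic reaction energy is better taken from ωB97M-V/def2-TZVP, which on the same geometries gives -31.8 kcal/mol.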